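At the alkyne `[CH:5]#[C:2]c1ccc(C(F)(F)F)cc1`, the inner carbon C2 is bonded to a benzene ring, and the outer carbon C5 carries a single hydrogen. A triple bond joins C2 and C5. The benzene ring has two substituents, the ethynyl group and a trifluoromethyl group, and these stand para to each other. In the boron partner `C[B:6](C)[Cl:8]`, chlorodimethylborane, B6 bears two methyl groups and the chlorine atom Cl8, which gives it three substituents as drawn. The reaction as drawn is `FC(F)(F)c1ccc([C:2]#[CH:5])cc1.C[B:6](C)[Cl:8]>>C[B:6](C)/[C:2](c1ccc(C(F)(F)F)cc1)=[CH:5]\[Cl:8]`. As drawn, from left to right, this step is a haloboration of an alkyne, boron and the halogen adding to one side over four centres.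

The four reacting atoms are therefore C2 and C5 from the alkyne, B6 and Cl8 from the borane. Two bonds form and one breaks. C2-B6 forms, which joins the boron to the alkyne carbon that carries the benzene ring. C5-Cl8 forms at the alkyne carbon that carries hydrogen. B6-Cl8 breaks, which separates the two atoms that arrived as a pair. What is new in the product is an alkenyl borane with a chlorine on its far carbon: C2-C5 is now a carbon-carbon double bond, C2 bears boron and the benzene ring, and C5 bears chlorine and hydrogen. Boron and chlorine stand cis across that double bond, and B6 is bonded to C2 and the two methyl groups.

Barriers from the separated molecules, in electronic energy, in the gas phase, on geometries optimised at B3LYP-D3(BJ)/def2-SVP. At B3LYP-D3(BJ)/def2-SVP this step's barrier is 19.4 kcal/mol, at ωB97M-V/def2-TZVP 21.4 kcal/mol: a move by +2.0 kcal/mol. In its class, 53 steps computed alike, the same change comes to +4.2 kcal/mol in the median and to between +2.6 kcal/mol and +4.9 kcal/mol in eight of ten: this step lies under the lower end of that span. For a next step computed alike expect the barrier at ωB97M-V/def2-TZVP within 1.6 kcal/mol of its barrier at B3LYP-D3(BJ)/def2-SVP plus the class's median: of the steps counted, eight of ten or more bear that out. With nothing added this step's barriers at B3LYP-D3(BJ)/def2-SVP and at ωB97M-V/def2-TZVP lie 2.0 kcal/mol apart; the class's median added gives a sum of 23.6 kcal/mol, 2.2 kcal/mol away: outside the allowance; on this step the median added makes the miss larger, not smaller. The 53 steps counted include this step.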